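The bonds that have to break in `COC(=O)c1ccccc1[C:3]1=[CH:2][C:4](=[O:8])[C:10](=[O:7])[O:1]1>>COC(=O)c1ccccc1[C:3]([CH:2]=[C:4]=[O:8])=[O:1].[C-:10]#[O+:7]` are O1-C10 and C10-C4, both of them bonds of a single five-membered ring. That ring in `COC(=O)c1ccccc1[C:3]1=[CH:2][C:4](=[O:8])[C:10](=[O:7])[O:1]1` consists of O1, C3, C2, C4 and C10, with a double bond between C3 and C2, and with carbonyl oxygens outside the ring, O8 on C4 and O7 on C10. The step drawn here, read from left to right, is a loss of carbon monoxide from a furan-2,3-dione to an alpha-oxoketene.

C10 is the carbon that departs. In the reactant it has three neighbours: the ring oxygen O1, the ring carbon C4 and its carbonyl oxygen O7. With O1-C10 and C10-C4 broken, O7 is its sole partner, and the pair leaves as `[C-:10]#[O+:7]`, where C10-O7 is drawn as a triple bond in place of the double bond of the reactant.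

The other ring atoms make up the open chain of `COC(=O)c1ccccc1[C:3](=[O:1])[CH:2]=[C:4]=[O:8]`, which runs from O1 through C3 and C2 to C4 and O8. O1-C3 rises to a double bond, so O1, joined to two carbons in the reactant, ends as the ketone oxygen on C3. C2-C3 drops to a single bond. C4-C2 rises to a double bond, so C4 ends as the central carbon of the ketene unit, doubly bonded to C2 on one side and to O8 on the other. As drawn, C4 carries O8 by a double bond on both sides of the arrow.

The groups at the reacting atoms are few. C3 bears a benzene ring, and the ring carbon next to the point of attachment carries a methyl ester group, so the two substituents stand ortho to each other. C2 bears one hydrogen. C4 and C10 carry nothing beyond their ring neighbours and their oxygens. The benzene ring stays on C3 on both sides of the arrow, and the ester group stays in its place on that ring. Every bond in the products joins atoms that are already bonded in the reactant. One molecule goes in and two come out.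

At B3LYP-D3(BJ)/def2-SVP in the gas phase: electronic energies, counted from the minimum at the reactant end of the path; a bond's progress is the share made of its change in Wiberg bond order between the path's two ends. The barrier comes to 27.9 kcal/mol, the reaction energy to +17.5 kcal/mol. At the saddle point O1-C10 measures 2.06 Å (bond order 0.25) and C10-C4 measures 2.07 Å (bond order 0.37). The 158 steps of its class, computed alike, have a median of 69% for how far the two breaking bonds have come at the saddle point, and eight of ten lie between 65% and 74%; here it is 66% on the mean: this step lies at the lower edge of that span, within a point of its end. Of these steps the half with a reaction energy of +18.8 kcal/mol or under has its saddle points at a median of 67%, the other half at 72%: in this class the bonds have come less far at the saddle points of the less uphill steps; this step is of the less uphill half. Its class beside two others computed alike, in the order of their median reaction energies; each gives that median and the median of how far the bonds have come at the saddle points: 1,461 steps of the kind a 1,3-dipolar cycloaddition of a nitrile oxide to an alkene: -34.6 kcal/mol, 26%; 657 steps of the kind a 1,3-dipolar cycloaddition of a diazo compound to an alkene: -23.3 kcal/mol, 34%; this step's own class, 158 steps: +18.8 kcal/mol, 69%. Over the steps of this step's class the bond in O1-C10's place is the further along at the saddle point in 78 of every 100, the one in C10-C4's place in 0; in 22 the two are level or no call can be made; in this step O1-C10 is the further along. Eight of ten or more of the steps of this step's class keep within 5 points of its median; allow for as much on a next step of the class; less far the less uphill that next step is. At the more reliable ωB97M-V/def2-TZVP the median reaction energy for the 1,3-dipolar cycloaddition of a nitrile oxide to an alkene would be about -45 kcal/mol in place of -34.6 kcal/mol. At ωB97M-V/def2-TZVP the median reaction energy for the 1,3-dipolar cycloaddition of a diazo compound to an alkene would be about -31 kcal/mol in place of -23.3 kcal/mol.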